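`CC[CH:5]=[N+:2]=[N-:1].FC(F)(F)[C:7]#[C:9]C(F)(F)F`

Two bonds have to be made, C5-C7 and N1-C9. No bond is drawn as breaking outright, yet C5-N2 drops to a single bond, and C7-C9, a triple bond on the left, is a double bond on the right. N2-N1 is drawn double on both sides. The reaction as drawn is `CC[CH:5]=[N+:2]=[N-:1].FC(F)(F)[C:7]#[C:9]C(F)(F)F>>CC[C@@H:5]1[N:2]=[N:1][C:9](C(F)(F)F)=[C:7]1C(F)(F)F`.

As drawn, from left to right, this step is a 1,3-dipolar cycloaddition of a diazo compound to an alkyne.

On the left stand two molecules. In the diazo compound, C5 carries an ethyl group and one hydrogen and is joined to N2, which is joined to the terminal N1; N2 bears the formal positive charge and N1 the formal negative charge. In the alkyne, C7 and C9 each carry a trifluoromethyl group. The alkyne is symmetric as drawn, with the same group on C7 and on C9, so the labels alone tell these two carbons apart. Each new bond joins an atom of one molecule to an atom of the other: C5 and N1 come from the diazo compound, C7 and C9 from the alkyne.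

On the right these atoms make up one ring of five atoms: C5 is joined to N2, N2 to N1, N1 to C9, C9 to C7, and C7 to C5. C5 keeps its ethyl group and its hydrogen and is a stereocentre in the product.

Three things are open: the height of the barrier, the place of the transition state, and the distances at that place. Unless something else is named, an energy here is an electronic energy at B3LYP-D3(BJ)/def2-SVP in the gas phase and a barrier is counted from the complex of the two partners. Bond orders are Wiberg bond orders in the IAO basis.

How far apart do C5 and C7 stand, and N1 and C9, near the reactant end of the path? 3% of the way along the stretch of the path in which the bonds change, the electronic energy at B3LYP-D3(BJ)/def2-SVP in the gas phase lies 3.2 kcal/mol above the complex of the two partners; C5-C7 measures 2.71 Å (bond order 0.08), N1-C9 measures 2.66 Å (0.07).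

The path runs in one stage. How high is the barrier on that path? The calculation gives a barrier that comes to 5.8 kcal/mol in electronic energy above the complex of the two partners at B3LYP-D3(BJ)/def2-SVP in the gas phase. Beside it stands a barrier that comes to 6.8 kcal/mol in electronic energy above the complex of the two partners at ωB97M-V/def2-TZVP//B3LYP-D3(BJ)/def2-SVP in the gas phase.

Where does the transition state lie on the path? 33% of the stretch of the path in which the bonds change lies before the transition state.

Is it early or late? Early or late is judged here by the bond orders: on average the two forming bonds have come 20% of their way at the transition state (early under 40%, late over 60%), which makes it early; the place on the way, in per cent of the stretch, is a second measure.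

And what do C5-C7 and N1-C9 measure at that place? 33% of the way along the stretch of the path in which the bonds change, the electronic energy at B3LYP-D3(BJ)/def2-SVP in the gas phase lies 5.8 kcal/mol above the complex of the two partners; C5-C7 measures 2.32 Å (bond order 0.25), N1-C9 measures 2.39 Å (0.20). The path goes on beyond the point at 33% of that stretch: the energy there is still 62.7 kcal/mol above the minimum at the product end of the path. The step has a -56.9 kcal/mol reaction energy in electronic energy between the minima at the two ends of the path at B3LYP-D3(BJ)/def2-SVP in the gas phase.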